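`C[Se@@:1]([CH2:6][C:4](c1cccnc1)=[CH2:7])=[O:9]`

Look first at what sits on the reacting atoms. Se1 carries a methyl group and the oxygen O9, and it is bonded to the methylene carbon C6. C6 is joined to C4, which bears a pyridyl group, and C4 is double-bonded to the methylene end C7. Here is the step as drawn: `C[Se@@:1]([CH2:6][C:4](c1cccnc1)=[CH2:7])=[O:9]>>C[Se:1][O:9][CH2:7][C:4](c1cccnc1)=[CH2:6]`.

As drawn, from left to right, this step is a [2,3]-sigmatropic rearrangement of an allylic sulfoxide or selenoxide (the Mislow-Evans type).

Which bonds must change? C7-O9 forms and C6-Se1 breaks. C4-C6 rises to a double bond, while C7-C4 and Se1-O9 each drop to a single bond. At the transition state the reacting atoms form a ring of five atoms.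

What would you expect from the structures alone? The forecaster reasoned that a polarized selenium-oxygen bond and a large, soft selenium should let go of carbon easily. It reasoned that the oxygen should be nucleophilic enough to close onto C7. It thought the pyridyl group on C4 should have a mild effect on the barrier. The forecaster expected a fast step. The forecaster also reasoned that the step should be exothermic because a strong carbon-oxygen bond would replace a weak carbon-selenium bond.

How high is the barrier, then? We need a convention before any number. The setting, unless another is named: electronic energy, ωB97M-V/def2-TZVP//B3LYP-D3(BJ)/def2-SVP, the gas phase, with a barrier measured from the reactant at its lowest located minimum. The calculation gives an 18.0 kcal/mol barrier in electronic energy above the reactant at its lowest located minimum at ωB97M-V/def2-TZVP//B3LYP-D3(BJ)/def2-SVP in the gas phase. The blind forecast of 12.0 kcal/mol for the barrier in electronic energy above the reactant at its lowest located minimum at ωB97M-V/def2-TZVP//B3LYP-D3(BJ)/def2-SVP in the gas phase was 6.0 kcal/mol too low.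

Now go through the kinds of energy. Next stands a 17.5 kcal/mol barrier in electronic energy with zero-point energy above the reactant at its lowest located minimum at ωB97M-V/def2-TZVP//B3LYP-D3(BJ)/def2-SVP in the gas phase. Then comes a 17.1 kcal/mol barrier in enthalpy above the reactant at its lowest located minimum at ωB97M-V/def2-TZVP//B3LYP-D3(BJ)/def2-SVP in the gas phase. What about free energy? Here you have an 18.0 kcal/mol barrier in free energy (harmonic, 1 atm) above the reactant at its lowest located minimum at ωB97M-V/def2-TZVP//B3LYP-D3(BJ)/def2-SVP in the gas phase. Treat the low modes separately and you have a 17.9 kcal/mol barrier in free energy (low modes after Grimme, 1 atm) above the reactant at its lowest located minimum at ωB97M-V/def2-TZVP//B3LYP-D3(BJ)/def2-SVP in the gas phase.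

A standard state fixes the concentration of dissolved species to which a free energy refers. Change that reference and you have an 18.0 kcal/mol barrier in free energy (harmonic, 1 M) above the reactant at its lowest located minimum at ωB97M-V/def2-TZVP//B3LYP-D3(BJ)/def2-SVP in the gas phase. Change both and you arrive at a 17.9 kcal/mol barrier in free energy (low modes after Grimme, 1 M) above the reactant at its lowest located minimum at ωB97M-V/def2-TZVP//B3LYP-D3(BJ)/def2-SVP in the gas phase.

From where do you count? So far every count began at the reactant's lowest minimum. The path itself begins at a minimum of its own, and from there you have a 16.4 kcal/mol barrier in electronic energy above the minimum at the reactant end of the path at ωB97M-V/def2-TZVP//B3LYP-D3(BJ)/def2-SVP in the gas phase.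

Where does the step lead? The step has a reaction energy of -13.2 kcal/mol in electronic energy between the reactant and the product, each at its lowest located minimum at ωB97M-V/def2-TZVP//B3LYP-D3(BJ)/def2-SVP in the gas phase. The blind forecast of -9.0 kcal/mol for the reaction energy in electronic energy between the reactant and the product, each at its lowest located minimum at ωB97M-V/def2-TZVP//B3LYP-D3(BJ)/def2-SVP in the gas phase was 4.2 kcal/mol too high. The path has a reaction energy of -14.9 kcal/mol in electronic energy between the minima at the two ends of the path at ωB97M-V/def2-TZVP//B3LYP-D3(BJ)/def2-SVP in the gas phase. The same path has a reaction energy of -19.2 kcal/mol in electronic energy between the minima at the two ends of the path at B3LYP-D3(BJ)/def2-SVP in the gas phase.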